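`CCC(=O)c1ccc([C:7]#[N+:5][S-:4])cc1.Br[C:6]#[CH:9]>>CCC(=O)c1ccc(-[c:7]2[n:5][s:4][cH:9][c:6]2Br)cc1`

`O=Cc1ccc([C:7]#[N+:5][S-:4])cc1.Br[C:6]#[CH:9]>>O=Cc1ccc(-[c:7]2[n:5][s:4][cH:9][c:6]2Br)cc1`

Each of the two reactions drawn here, read from left to right, is a 1,3-dipolar cycloaddition of a nitrile sulfide to an alkyne.

The single change between the two structures lies in the carbonyl group on the benzene ring: the propanoyl member has an ethyl group on the carbonyl carbon, and the formyl member has a hydrogen there. In both members the dipole is a benzene ring with two substituents para to each other, the carbonyl group on one carbon and the nitrile sulfide unit on the other. In that unit, C7 is joined to the ring and triple-bonded to N5, which carries a formal plus charge; S4, bound to N5, carries a formal minus charge. The partner in both members is bromoacetylene, with bromine on C6, hydrogen on C9 and a triple bond between those two carbons.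

The bond changes are the same in both members. Two bonds form, C7-C6 and S4-C9, and none is drawn as breaking. C7-N5 and C6-C9, both triple in the reactants, remain as bonds of the new ring. The changed group stands further off from the reacting atoms: it sits on the ring carbon para to the one that bears C7, with the benzene ring between it and C7.

Each product is an isothiazole, a five-membered aromatic ring holding one nitrogen and one sulfur. Around that ring run C7, N5, S4, C9 and C6, with the benzene ring on C7, hydrogen on C9 and bromine on C6.

One set of geometries, from B3LYP-D3(BJ)/def2-SVP, serves both levels; both members' barriers are counted from the separated molecules; all barriers here are electronic energies in the gas phase; which barrier is the lower is said only for gaps over 1.0 kcal/mol. At B3LYP-D3(BJ)/def2-SVP the barrier is 9.2 kcal/mol for the propanoyl member and 7.8 kcal/mol for the formyl member; between the two lies a gap of 1.4 kcal/mol, the formyl member being the lower. At ωB97M-V/def2-TZVP one finds a barrier of 12.2 kcal/mol for the propanoyl member and of 10.9 kcal/mol for the formyl member; the gap is 1.3 kcal/mol, and the lower barrier is the formyl member's. The propanoyl member's barrier moves by +3.0 kcal/mol from B3LYP-D3(BJ)/def2-SVP to ωB97M-V/def2-TZVP, the formyl member's by +3.1 kcal/mol; the gap, the formyl member's barrier less the propanoyl member's, goes from -1.4 kcal/mol to -1.3 kcal/mol: a move of 0.1 kcal/mol. Over 312 counted pairs, made of 247 reactions of this class, a barrier's move has a median size of 3.8 kcal/mol, a gap's move one of 0.3 kcal/mol, and eight of ten gaps move by no more than 0.7 kcal/mol; 99 of the pairs have a gap that is called at B3LYP-D3(BJ)/def2-SVP: at ωB97M-V/def2-TZVP the order is kept in 84 of these, turned round in none and too close to call in 15; this pair is one of those counted. Where a further pair of the class comes in, carry the gap over from B3LYP-D3(BJ)/def2-SVP to ωB97M-V/def2-TZVP unchanged and allow 0.7 kcal/mol, which covers eight cases of ten; the barriers themselves move at least twice as far: 3.8 kcal/mol in the median against 0.3 kcal/mol; what is counted is what the change of level does to a pair's gap, not the error of either level. For this pair the gap's move is 0.1 kcal/mol: within the 0.7 kcal/mol that covers eight cases of ten; the order of the two holds, with the formyl member the lower at B3LYP-D3(BJ)/def2-SVP as at ωB97M-V/def2-TZVP.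

How often such an estimate holds was counted on some computed cases of the class; for further cases it may hold less often.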